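`C#C[CH2:2][O:4][NH:1]CC`

C2-N1 forms and C2-O4 breaks in the reaction `C#C[CH2:2][O:4][NH:1]CC>>C#C[CH2:2][N@@H+:1](CC)[O-:4]`. A carbon-nitrogen bond forms and a carbon-oxygen bond breaks: this step and the other members of its class, steps that start from one molecule, taken from two public data sets and computed anew, share this pattern of bonds. Of a structure only the changing bonds, and which of them have an atom in common, decide on membership; 10 non-hydrogen atoms is the largest member's size. The reactant `C#C[CH2:2][O:4][NH:1]CC` is a neutral, acyclic hydroxylamine ether. Read from the alkyne end, a terminal carbon-carbon triple bond is attached to the methylene carbon C2, C2 is attached to O4, O4 is attached to N1, and N1 carries one hydrogen and an ethyl group. Neither O4 nor N1 bears a formal charge. C2 is the atom shared by the two changing bonds, and the atoms at their far ends, O4 and N1, are neighbours in the chain. The methylene group with its alkyne therefore passes from oxygen to the adjacent nitrogen, and neither drawn molecule contains a ring. The product `C#C[CH2:2][N@@H+:1](CC)[O-:4]` is an amine oxide. New in it is the attachment of the methylene carbon C2 to N1, which gives N1 four different substituents, a formal positive charge and a defined configuration as drawn, while O4, with N1 as its single neighbour, bears a formal negative charge. Counted from the minimum at the reactant end of the path: electronic energies, gas phase, geometries from B3LYP-D3(BJ)/def2-SVP throughout. 77.3 kcal/mol at M06-2X/def2-TZVP, 75.0 kcal/mol at ωB97M-V/def2-TZVP: this step's barrier moves by -2.3 kcal/mol between the two. The 120 steps of its class computed alike show -2.3 kcal/mol in the median for that change, eight of ten between -3.1 kcal/mol and -0.2 kcal/mol: this step lies inside that span. For a next step computed alike expect the barrier at ωB97M-V/def2-TZVP within 2.1 kcal/mol of its barrier at M06-2X/def2-TZVP plus the class's median: of the steps counted, eight of ten or more bear that out. Taken as it is, this step's barrier at M06-2X/def2-TZVP misses the one at ωB97M-V/def2-TZVP by 2.3 kcal/mol; once the median is added the distance is 0.0 kcal/mol (the sum: 75.0 kcal/mol): within the allowance. The 120 steps counted include this step.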